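Bonds to make and break, by atom label, in this step: `N#C[S@:5]([S:2][CH3:9])=[O:3]>>[CH2:9]=[S:2].N#C[S:5][OH:3]`. The step drawn here, read from left to right, is a syn elimination of a thiosulfinate over five centres, giving a thiocarbonyl compound and a sulfenic acid. In the reactant `[CH3:9][S:2][S@:5](=[O:3])C#N`, S5 carries the cyano group, S2 and a doubly bonded O3, and it is drawn as a stereocentre. S2 links S5 to C9, a methyl carbon holding H9 and two further hydrogens. The product side has two separate molecules. `[CH2:9]=[S:2]` is the thiocarbonyl compound, with C9 as a methylene end doubly bonded to S2 and nothing further on that sulfur. `N#C[S:5][OH:3]` is the sulfenic acid, in which S5 holds the cyano group and O3, and O3 holds the former H9. H9-O3 is the new bond; H9-C9 and S2-S5 break, with H9 passing from C9 to O3. C9-S2 rises to a double bond. S5-O3 drops to a single bond. The five centres are H9, C9, S2, S5 and O3.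

The geometries come from B3LYP-D3(BJ)/def2-SVP and stay the same at both levels; a reaction energy is the difference between the separate, relaxed molecules of the two sides; the comparison is of electronic energies in the gas phase. The reaction energy of this step is 16.1 kcal/mol at M06-2X/def2-TZVP, 17.5 kcal/mol at ωB97M-V/def2-TZVP; the shift is +1.4 kcal/mol. Among the 83 steps counted for this class, the same change of level shifts the reaction energy by +1.5 kcal/mol in the median, by +0.9 kcal/mol to +2.0 kcal/mol in eight of ten; this step, one of those counted, lies inside that span. With a further step of this class in hand, the estimate of the reaction energy at ωB97M-V/def2-TZVP is the value at M06-2X/def2-TZVP plus 1.5 kcal/mol, usually to within 0.6 kcal/mol, as far as that span reaches from the median; it is the shift's spread that the margin measures: how near either level comes to the true value is another matter. Worked on this step, 16.1 kcal/mol plus 1.5 kcal/mol makes 17.6 kcal/mol, against 17.5 kcal/mol at ωB97M-V/def2-TZVP; the two values lie 0.1 kcal/mol apart, inside the margin.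

How often such an estimate holds was counted on some computed cases of the class; for further cases it may hold less often.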